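Begin at the reactant end of the path, before any bond has started to change. What stands there, and what does it become? The reaction as drawn is `C[N:9](C)[C:1][CH2:7]Oc1ccccc1>>C[N:9](C)/[CH:1]=[CH:7]\Oc1ccccc1`.

As drawn, from left to right, this step is a 1,2-shift of hydrogen in a singlet carbene.

What does the reactant carry at its reacting carbon? The reactant is `C[N:9](C)[C:1][CH2:7]Oc1ccccc1`. C1 is drawn with two bonds and no hydrogen: one bond goes to N9 and one to C7. The drawing puts no formal charge on it. N9 bears two methyl groups, and its third bond is the one to C1, so C1 carries a dimethylamino group.

What sits on the neighbouring carbon? C7 is a methylene carbon with two hydrogens, and one of these is H7. Its other two bonds go to C1 and to the oxygen of a phenoxy group. That oxygen stands one atom away from C1, and the six-membered phenyl ring hangs from the oxygen.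

Which bonds change? One bond forms, H7-C1, and one breaks, H7-C7. The hydrogen H7 thus passes from C7 to the neighbouring C1. The second hydrogen on C7 stays where it is. C7-C1 is drawn single in the reactant and double in the product: it rises to a double bond. N9-C1 is drawn as a single bond on both sides.

What does the product look like? The product is `C[N:9](C)/[CH:1]=[CH:7]\Oc1ccccc1`. C1 now bears the former H7, N9 and the double bond to C7, and so it has no free valence left in the drawing. C7 bears one hydrogen, the phenoxy oxygen and the same double bond. The dimethylamino group and the phenoxy group therefore stand at opposite ends of that double bond, each on the carbon that bore it in the reactant.

What stays untouched? The two methyl groups and the phenyl ring appear unchanged on both sides of the arrow, and none of their atoms carries a label.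

How far a bond has come means the share that it has made of its change in Wiberg bond order between the path's two ends; energies are electronic, at B3LYP-D3(BJ)/def2-SVP, in the gas phase, counted from the minimum at the reactant end of the path. This step's barrier is 24.2 kcal/mol and its reaction energy -33.2 kcal/mol. The saddle point in numbers: H7-C1 1.34 Å (bond order 0.43) and H7-C7 1.35 Å (bond order 0.45).

48%: so far, on the mean, the two forming and breaking bonds have come at the saddle point; over 74 steps of the class, computed alike, the median is 48%, and the middle eight tenths run from 38% to 52%: this step lies inside that span. Of these steps the half with a reaction energy of -53.6 kcal/mol or under has its saddle points at a median of 44%, the other half at 51%: in this class the bonds have come less far at the saddle points of the more downhill steps; this step is of the less downhill half. Beside two other classes computed alike, from the most downhill on, each with its median reaction energy and the median of how far the bonds have come at its saddle points: this step's class, 74 steps: -53.6 kcal/mol, 48%; a [3,3]-sigmatropic rearrangement of an allylic cyanate or thiocyanate to an isocyanate or isothiocyanate, 162 steps: -29.8 kcal/mol, 38%; a Chugaev elimination, 61 steps: +3.3 kcal/mol, 45%. Within 10 points of the median of this step's class: there lie eight of ten or more of its steps, and so much a next step of the class has to allow for; less far the more downhill that next step is.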